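`[CH2:9]=[N+:1]=[N-:3].CC[C:2](C(C)(C)C)=[S:4]`

Let us put both reactions on the board and begin with what stays put. The same three-atom partner, `C=[N+]=[N-]`, meets a thioketone, and in both thioketones C2 carries a tert-butyl group and is double-bonded to S4. Here is the ethyl member as drawn: `[CH2:9]=[N+:1]=[N-:3].CC[C:2](C(C)(C)C)=[S:4]>>CC[C@:2]1(C(C)(C)C)[N:3]=[N:1][CH2:9][S:4]1`. The cyclopropyl member is the same drawing with one group exchanged: `[CH2:9]=[N+:1]=[N-:3].CC(C)(C)[C:2](C1CC1)=[S:4]>>CC(C)(C)[C@@:2]1(C2CC2)[N:3]=[N:1][CH2:9][S:4]1`.

We read the bonds off the board. C9-S4 forms at the methylene end of the partner, and N3-C2 forms at its terminal nitrogen. S4-C2 drops to a single bond, and so does C9-N1. A ring of five atoms closes: C2, N3, N1, C9 and S4. In the product, C2 holds four neighbours: S4, N3, the tert-butyl group and the varied group.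

Now the one change. An open chain of two carbons in one member stands against a ring of three carbons in the other. This group sits directly on C2, an atom that gains a bond. What do we want to ask? How high is the barrier in each member? Does the change at C2 show up in N3-C2, the bond on that very atom, or also in C9-S4? Where does each step end?

We start with the barrier. The level is ωB97M-V/def2-TZVP//B3LYP-D3(BJ)/def2-SVP in the gas phase, the energies are given in electronic energy and a barrier is counted from the separated molecules, unless something else is named. Passing between the two groups, going from the cyclopropyl member to the ethyl member lowers the barrier in electronic energy above the separated molecules at ωB97M-V/def2-TZVP//B3LYP-D3(BJ)/def2-SVP in the gas phase by 1.9 kcal/mol, from 7.7 kcal/mol to 5.8 kcal/mol.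

Now we turn to the transition states. By bond order is meant the Wiberg bond order in the IAO basis, by charge the IAO charge, at B3LYP-D3(BJ)/def2-SVP. We take N3-C2 as our starting point, the bond on the atom that carries the group, and set C9-S4 beside it. Which of the two new bonds has come further in the ethyl member? At the transition state of the ethyl member, C9-S4 and N3-C2 are about equally far along. We ask the same of the cyclopropyl member. At the transition state of the cyclopropyl member, C9-S4 and N3-C2 are about equally far along.

Where on the path do these saddle points lie? In the calculation, the transition state is early in both members. We lay the two members side by side: the two members are about the same in the mean share of their change in bond order that the two forming bonds have made, the charge on C9, the charge on N3, the charge on S4, the charge on C2 and the synchronicity, all at the transition state.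

Where does each step end, once the ring has closed? The reaction energy in electronic energy between the separate, relaxed molecules of the two sides at ωB97M-V/def2-TZVP//B3LYP-D3(BJ)/def2-SVP in the gas phase for the ethyl member, -36.6 kcal/mol, is lower than that for the cyclopropyl member, -33.2 kcal/mol.

Last, we write up the two barriers again, from the method behind the geometries: the barrier in electronic energy above the separated molecules at B3LYP-D3(BJ)/def2-SVP in the gas phase for the ethyl member, 2.2 kcal/mol, is lower than that for the cyclopropyl member, 4.0 kcal/mol.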